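`N#C[C:4]1=[C:9](c2ccccc2Cl)[O:8][C:1](=[O:6])[C:3]1=[O:5]`

O8-C1 and C1-C3 are the two bonds that have to break in `N#C[C:4]1=[C:9](c2ccccc2Cl)[O:8][C:1](=[O:6])[C:3]1=[O:5]>>N#C[C:4]([C:9](c1ccccc1Cl)=[O:8])=[C:3]=[O:5].[C-:1]#[O+:6]`, and the drawing marks no new bond between atoms that were apart.

The step drawn here, read from left to right, is a loss of carbon monoxide from a furan-2,3-dione to an alpha-oxoketene.

Reading the left side: the ring has five atoms, C4, C9, O8, C1 and C3. C4 carries the cyano group, C9 carries the chlorophenyl ring, and C1 and C3 each carry a carbonyl oxygen, O6 and O5. Cutting O8-C1 and C1-C3 takes C1 out of the ring with O6 still on it, and that pair is the carbon monoxide on the right. What stays is an open chain. C3-C4 rises to a double bond, C4-C9 drops to a single bond, O8-C9 rises to a double bond, and in the carbon monoxide C1-O6 rises to a triple bond. C3 ends as the central carbon of the ketene, between C4 and O5, and O8 ends as the ketone oxygen on C9.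

Open points for later me: how high is the saddle point between these two ends? How far does the quoted figure move from one kind of energy to the next? From where is the count made?

Convention for these notes: the level is ωB97M-V/def2-TZVP//B3LYP-D3(BJ)/def2-SVP in the gas phase, the energies are given in electronic energy and a barrier is counted from the reactant at its lowest located minimum, unless something else is named. On that footing the bare climb is a barrier that comes to 26.4 kcal/mol above the reactant at its lowest located minimum, in electronic energy at ωB97M-V/def2-TZVP//B3LYP-D3(BJ)/def2-SVP in the gas phase.

Now up the ladder of energy kinds. With the vibrational correction in, the saddle point stands at a barrier that comes to 23.5 kcal/mol above the reactant at its lowest located minimum, in electronic energy with zero-point energy at ωB97M-V/def2-TZVP//B3LYP-D3(BJ)/def2-SVP in the gas phase. The next rung is a barrier that comes to 24.3 kcal/mol above the reactant at its lowest located minimum, in enthalpy at ωB97M-V/def2-TZVP//B3LYP-D3(BJ)/def2-SVP in the gas phase. Then comes a barrier that comes to 22.0 kcal/mol above the reactant at its lowest located minimum, in free energy (harmonic, 1 atm) at ωB97M-V/def2-TZVP//B3LYP-D3(BJ)/def2-SVP in the gas phase.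

Note to self on the low-mode treatment after Grimme: each vibration's entropy is placed between that of a harmonic oscillator and that of a free rotor, the softer the vibration the closer to the rotor, while zero-point energy and enthalpy stay harmonic. Applied to this step, it gives a barrier that comes to 22.6 kcal/mol above the reactant at its lowest located minimum, in free energy (low modes after Grimme, 1 atm) at ωB97M-V/def2-TZVP//B3LYP-D3(BJ)/def2-SVP in the gas phase.

The standard state is the remaining switch. The harmonic treatment then gives a barrier that comes to 22.0 kcal/mol above the reactant at its lowest located minimum, in free energy (harmonic, 1 M) at ωB97M-V/def2-TZVP//B3LYP-D3(BJ)/def2-SVP in the gas phase. The Grimme treatment gives a barrier that comes to 22.6 kcal/mol above the reactant at its lowest located minimum, in free energy (low modes after Grimme, 1 M) at ωB97M-V/def2-TZVP//B3LYP-D3(BJ)/def2-SVP in the gas phase.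

Next, the starting point of the count. The left side is one molecule, so no complex of two partners comes into it. The end of the path itself offers a zero of its own, and from there the calculation has a barrier that comes to 26.4 kcal/mol above the minimum at the reactant end of the path, in electronic energy at ωB97M-V/def2-TZVP//B3LYP-D3(BJ)/def2-SVP in the gas phase.

Finally, where the step leads. The smaller level has a reaction energy that comes to 19.8 kcal/mol between the minima at the two ends of the path, in electronic energy at B3LYP-D3(BJ)/def2-SVP in the gas phase. The step carries a reaction energy that comes to 11.9 kcal/mol between the minima at the two ends of the path, in electronic energy at ωB97M-V/def2-TZVP//B3LYP-D3(BJ)/def2-SVP in the gas phase.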